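`CC(=O)OC[CH2:9][C:1](=O)[N:8]=[N+:6]=[N-:2]>>CC(=O)OC[CH2:9][N:8]=[C:1]=O.[N:6]#[N:2]`

`C[Si](C)(C)O[CH2:9][C:1](=O)[N:8]=[N+:6]=[N-:2]>>C[Si](C)(C)O[CH2:9][N:8]=[C:1]=O.[N:6]#[N:2]`

The pair shown is made of two reactions of a single class: from left to right as drawn, a Curtius rearrangement each time.

The single change between the two structures is the group on C9: in the acetoxymethyl member, C9 carries a methylene unit bearing an acetoxy group; in the trimethylsiloxy member, it carries an oxygen atom bound to a silicon atom with three methyl groups. The left-hand side of each reaction holds one molecule, an acyl azide, in which the carbonyl carbon C1 is bound to C9 and to N8, and N8 begins the azide chain through N6 to N2. The right-hand side holds two molecules, an isocyanate and dinitrogen. In the isocyanate, N8 is bound to C9 and doubly bound to C1; dinitrogen consists of N6 and N2. In both reactions, C9-N8 forms, and C9-C1 and N8-N6 break. C1-N8 rises to a double bond, and N6-N2 rises to a triple bond. On each side the changed group sits directly on C9, an atom whose bonds change; the other neighbour of C9 in the reacting core is C1 on the left-hand side and N8 on the right-hand side.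

Neither kind of energy has structures of its own: structures and harmonic frequencies are those of B3LYP-D3(BJ)/def2-SVP; neither the level nor the medium changes: each number is a reaction energy at B3LYP-D3(BJ)/def2-SVP in the gas phase; lower means further towards the negative; at 1.0 kcal/mol or less apart, two reaction energies are too close to call; for both members the reaction energy is taken between the separate, relaxed molecules of the two sides, right-hand side less left-hand side; free energy is meant at 298.15 K, with each molecule as an ideal gas at 1 atm; both reactions split one molecule into two; the entropy gained with the new free motion enters only the free energy, with a minus sign.

The reaction energies in electronic energy are -44.5 kcal/mol (the acetoxymethyl member) and -46.5 kcal/mol (the trimethylsiloxy member); the two differ by 2.0 kcal/mol, with the trimethylsiloxy member the lower.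

The acetoxymethyl member has a reaction energy of -56.4 kcal/mol in free energy, the trimethylsiloxy member one of -59.2 kcal/mol; the two differ by 2.8 kcal/mol, with the trimethylsiloxy member the lower.

On paper, the trimethylsiloxy member's reaction forwards and the acetoxymethyl member's backwards add up to an exchange, whose energy is the trimethylsiloxy member's reaction energy less the acetoxymethyl member's.

Between electronic energy and free energy the shifts in reaction energy are -11.9 kcal/mol for the acetoxymethyl member, -12.7 kcal/mol for the trimethylsiloxy member; the difference reads -2.0 kcal/mol in electronic energy and -2.8 kcal/mol in free energy and so changes by 0.8 kcal/mol.

For 297 pairs from 203 reactions of the class, one reaction energy shifts by 12.7 kcal/mol and a pair's difference by 0.4 kcal/mol (median sizes); in eight pairs out of ten the difference changes by 0.8 kcal/mol at most; ranking is possible in electronic energy for 148 pairs: in free energy the ranking comes out the same in 126, opposite in none, too close to call in 22; that count includes this pair.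

For a pair of the class that was not counted, estimate the difference in free energy by the one in electronic energy; eight times out of ten the two lie within 0.8 kcal/mol; the ranking is kept in 126 of 148 ranked pairs; one reaction energy alone shifts by 12.7 kcal/mol in the median, at least double the 0.4 kcal/mol of a difference; the counts compare one setting with the other and give no verdict on the harmonic treatment.

This pair: a change of 0.8 kcal/mol in the difference, within the 0.8 kcal/mol that covers eight pairs in ten; and the trimethylsiloxy member keeps the lower reaction energy from electronic energy to free energy.

How often such an estimate holds was counted on some computed cases of the class; for further cases it may hold less often.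

B3LYP-D3(BJ)/def2-SVP puts the electronic reaction energies too high: on the same geometries ωB97M-V/def2-TZVP gives -53.3 kcal/mol for the acetoxymethyl member and -56.2 kcal/mol for the trimethylsiloxy member.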